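The exam question is this: for the step `C[c:7]1[n:11][n:9][cH:10][n:4][n:3]1.CN(C)C(=O)[C:1]#[CH:6]>>CN(C)C(=O)[C:1]1=[CH:6][C@H:10]2[N:9]=[N:11][C@:7]1(C)[N:3]=[N:4]2`, how high is the barrier, how long are the two new carbon-carbon bonds at the transition state, and how far along the path does that transition state stand?

At a glance the forecaster pictured the nitrogen-rich ring as a four-atom unit across C7 and C10 that would want electrons, and it pictured the alkyne across C1 and C6 as the two-carbon unit that would have to supply them. The step drawn here, read from left to right, is a Diels-Alder reaction of an azine with an alkyne. Partner A is `C[c:7]1[n:11][n:9][cH:10][n:4][n:3]1`, which bears N3, N4, C7, N9, C10 and N11, and partner B is `[CH:6]#[C:1]C(=O)N(C)C`, which bears C1 and C6.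

The ring runs from C7 through N11, N9, C10, N4 and N3 back to C7, so C7 and C10 stand opposite each other. C7 bears the methyl group and C10 bears a hydrogen. C1 bears the dimethylamide group, and C6 is the terminal carbon of the triple bond. Two bonds form, C7-C1 and C10-C6, and in the drawn product N3-N4 and N11-N9 each rise to a double bond, while C1-C6 drops from a triple to a double bond and the ring's carbon-nitrogen bonds end as single bonds.

The forecaster reasoned that the dimethylamide group on C1 would pull electron density away from the alkyne. That pull should work against the needs of the ring and should keep the barrier from being low. The forecaster judged C10 to be the more electrophilic and more accessible ring carbon. It reasoned that the methyl group would make C7 the less accessible one. The forecaster mistook C6 for the nucleophilic end of the alkyne, though the amide group on C1 makes C6 the electrophilic end. The forecaster expected C10-C6 to be the shorter bond at the saddle point and C7-C1 the longer one, since the second pairing would join the methyl-bearing ring carbon to the amide-bearing alkyne carbon. The forecaster assumed that both bonds would still be long at the saddle point, and it assumed that the ring would only be starting to pucker. The forecaster concluded that the transition state would be central.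

The calculation locates a saddle point with a single imaginary frequency of 483i cm-1. Its optimised structure has C7-C1 measuring 2.32 Å at the transition state. The forecast of 2.35 Å for C7-C1 came out 0.03 Å too long, which counts as a hit. The other new bond appears in the same structure as C10-C6 measuring 2.06 Å. On this bond, the forecast of 2.15 Å for C10-C6 came out 0.09 Å too long, which counts as a hit. For scale, the product has C7-C1 measuring 1.50 Å at the product end of the path and C10-C6 measuring 1.49 Å.

The next matter is how far the bonds have come. The charges are IAO charges and the bond orders are of Wiberg's kind, in the IAO basis, at B3LYP-D3(BJ)/def2-SVP. The computed structure has C7-C1 with a bond order of 0.26 at the transition state and C10-C6 with a bond order of 0.38. Among the bonds of the ring, the two nitrogen pairs carry N3-N4 with a bond order of 1.60 and N11-N9 with a bond order of 1.58. The alkyne unit stands with C1-C6 with a bond order of 2.45. C7-C1 stands at 26% of its change in bond order, and C10-C6 stands at 36% of its change in bond order. On average the two forming bonds stand at 31% of their change in bond order, and the step has a synchronicity of 0.83 at the transition state. As to the place of the saddle point on the path, the blind forecast that the transition state would be central does not hold: the saddle point is early. Along the path the bonds change in one stage.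

The frontier orbitals of the two molecules come next. The gap from the HOMO of partner A to the LUMO of partner B at B3LYP-D3(BJ)/def2-SVP, 5.6 eV, is larger than the gap from the HOMO of partner B to the LUMO of partner A at B3LYP-D3(BJ)/def2-SVP, 3.8 eV.

Energies now enter the answer. The setting, unless another is named: electronic energy, ωB97M-V/def2-TZVP//B3LYP-D3(BJ)/def2-SVP, the gas phase, with a barrier measured from the complex of the two partners. Reaching the geometry of the saddle point costs each molecule energy. The electronic distortion energy of partner B at B3LYP-D3(BJ)/def2-SVP in the gas phase, 10.6 kcal/mol, is smaller than that of partner A, 18.0 kcal/mol. Against these costs stands an electronic interaction energy of -18.0 kcal/mol between the two distorted partners at the transition state at B3LYP-D3(BJ)/def2-SVP in the gas phase. The step as a whole comes with a reaction energy of -32.6 kcal/mol in electronic energy between the minima at the two ends of the path at ωB97M-V/def2-TZVP//B3LYP-D3(BJ)/def2-SVP in the gas phase.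

What remains is the height of the barrier. Level after level on the same structures (the saddle point and the minima on both sides, from B3LYP-D3(BJ)/def2-SVP), the barrier in electronic energy above the complex of the two partners in the gas phase reads 22.0 kcal/mol at B3LYP-D3(BJ)/def2-SVP, 22.8 kcal/mol at M06-2X/6-311+G(d,p), 18.3 kcal/mol at PBE0-D3(BJ)/def2-SVP, 25.2 kcal/mol at ωB97X-D/def2-TZVP and 23.5 kcal/mol at ωB97M-V/def2-TZVP. The blind forecast of 23.0 kcal/mol for the barrier in electronic energy above the complex of the two partners at ωB97M-V/def2-TZVP//B3LYP-D3(BJ)/def2-SVP in the gas phase came out 0.5 kcal/mol too low, which counts as a hit.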